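Start with what is drawn on and next to the reacting atoms in this step: `C[C:2](N)=[N+:1]=[CH-:9].C=[CH2:4]>>C=[CH:4][C:2](C)(N)[N:1]=[CH2:9]`. This step is classed by the bonds that change in it: a carbon-carbon bond forms, a carbon-hydrogen bond forms, a carbon-hydrogen bond breaks and a carbon-nitrogen double bond becomes a single bond; the other members are steps that start from two molecules, taken from a public data set and computed anew, that share this pattern. For the class it counts which bonds change and which of them share an atom, nothing else in the molecules; no member has more than 9 non-hydrogen atoms.

What do you see in the left-hand molecule? You see a chain of three atoms, C2, N1 and C9, joined by two double bonds. C2 carries a methyl group and an amino group, N1 carries the formal positive charge, and C9 carries one hydrogen and the formal negative charge. And the partner? It is ethene: C4 bears H4 among its hydrogens and is double-bonded to a methylene end. Which bonds change, then? Two bonds form. C2-C4 is a new bond that joins the ethene carbon to the end of the chain, and C9-H4 is a new bond that puts on C9 the hydrogen that C4 held. The C4-H4 bond breaks, and C2-N1 drops to a single bond. What is new in the product? The formal charges are gone, C9 now bears two hydrogens, and C2 bears a vinyl group through C4.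

Both barriers are electronic energies in the gas phase, counted from the separated molecules, on geometries from B3LYP-D3(BJ)/def2-SVP. At B3LYP/def2-SVP this step's barrier is 23.7 kcal/mol, at B3LYP-D3(BJ)/def2-SVP 17.6 kcal/mol: a move by -6.1 kcal/mol. The class's own record, 54 steps computed alike: a median move of -5.5 kcal/mol, eight of ten from -7.0 kcal/mol to -4.3 kcal/mol: this step lies inside that span. With the median of the class added, the barrier at B3LYP/def2-SVP met the one at B3LYP-D3(BJ)/def2-SVP within 1.5 kcal/mol in eight of ten or more of the counted steps; the same sum and allowance serve for a next step computed alike. This step's own barriers, 23.7 kcal/mol at B3LYP/def2-SVP and 17.6 kcal/mol at B3LYP-D3(BJ)/def2-SVP, differ by 6.1 kcal/mol; with the median added the sum reads 18.2 kcal/mol and misses by 0.6 kcal/mol: within the allowance. The 54 steps counted include this step.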